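`C[Si](C)(C)C[CH2:1][CH2:4][Se@:7](C)=[O:3]`

Reading the drawing, C1 carries a trimethylsilylmethyl group and C4 carries selenium, with a methyl group and O3 on Se7: `C[Si](C)(C)C[CH2:1][CH2:4][Se@:7](C)=[O:3]>>C[Se:7][OH:3].C[Si](C)(C)C[CH:1]=[CH2:4]`. The step drawn here, read from left to right, is a selenoxide syn elimination. On the left stands a single molecule, the selenoxide `C[Se@:7](=[O:3])[CH2:4][CH2:1]C[Si](C)(C)C`, with an unbranched chain of three carbons between selenium and silicon. C4 and C1 are neighbours in that chain, and each is a methylene carbon. H1 is one of the two hydrogens on C1. Silicon bears three methyl groups and the methylene carbon that joins it to C1, and Se7 is drawn as a stereocentre. On the right stand two molecules. One is the selenenic acid `C[Se:7][OH:3]`, in which Se7 carries a methyl group and O3, and O3 carries the former H1. The other is the terminal alkene `[CH2:4]=[CH:1]C[Si](C)(C)C`, allyltrimethylsilane, with silicon on the carbon next to C1. H1 passes from C1 to O3: H1-O3 forms and H1-C1 breaks. C4-Se7 breaks as well, and C1-C4 rises to a double bond. The selenium-oxygen bond is drawn double on the left and single on the right. Both levels are run on one set of geometries, from B3LYP-D3(BJ)/def2-SVP; reaction energies are differences between the separate, relaxed molecules of the two sides; all energies are electronic energies in the gas phase. The reaction energy of this step is -6.2 kcal/mol at B3LYP/def2-SVP, 2.5 kcal/mol at B3LYP-D3(BJ)/def2-SVP: the reaction energy shifts by +8.7 kcal/mol; so the reaction energy changes sign with the level. Over 99 counted steps of this class, the median shift is +8.2 kcal/mol, with eight of ten between +6.4 kcal/mol and +11.7 kcal/mol; this step is among those counted and lies inside that span. For a further step of this class, add 8.2 kcal/mol to the value at B3LYP/def2-SVP, and the result estimates its reaction energy at B3LYP-D3(BJ)/def2-SVP; the margin is 3.5 kcal/mol (how far the span above reaches from its median); that margin is on the change of level alone. Worked on this step, -6.2 kcal/mol plus 8.2 kcal/mol makes 2.0 kcal/mol, where B3LYP-D3(BJ)/def2-SVP gives 2.5 kcal/mol, a gap of 0.5 kcal/mol, inside the margin.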